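What changes, atom by atom, in this step, and what margin does its barrier call for?

Look at which groups sit on the reacting atoms in the reaction as drawn: `[CH3:3][OH:1].N#Cc1ccc([C:4](C2CC2)=[O:7])cc1>>[CH2:3]=[O:1].N#Cc1ccc([C@H:4](C2CC2)[OH:7])cc1`. The step drawn here, read from left to right, is an uncatalysed transfer of two hydrogens from an alcohol to a carbonyl group. The alcohol is methanol: C3 carries H3 and two further hydrogens, and it is singly bonded to O1, which carries H1. The carbonyl partner is a ketone. Its carbon, C4, is double-bonded to O7 and carries two groups: a cyclopropyl group, and a benzene ring with a cyano group at the position opposite C4. In the ketone, C4 and O7 carry no hydrogen.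

Now follow the hydrogens. H3 passes from C3 to C4: the H3-C3 bond breaks and the H3-C4 bond forms. H1 passes from O1 to O7: the O1-H1 bond breaks and the H1-O7 bond forms. On the methanol side, C3-O1 rises to a double bond, and the product is formaldehyde, with its two remaining hydrogens on C3. On the ketone side, C4-O7 drops to a single bond, and the product is an alcohol with the former H1 on O7. C4 now carries four different substituents, and the drawing gives it a defined configuration.

Barriers are heights above the separated molecules; every structure stays as optimised in the gas phase; a solvent model changes the energy alone; the barriers told here are electronic energies, all at B3LYP-D3(BJ)/def2-SVP. In the gas phase this step's barrier is 25.0 kcal/mol; in a conductor-like polarizable continuum model of toluene it is 26.3 kcal/mol: the change of medium shifts the barrier by +1.3 kcal/mol. Among the steps counted for the class, 249 in all, the shifts centre on a median of +1.4 kcal/mol, with eight of ten inside +1.0 kcal/mol to +1.7 kcal/mol; this step is one of the counted; it lies within that span. For a further step that belongs to this class, add 1.4 kcal/mol to the value in the gas phase, and the result estimates that step's barrier in the conductor-like model of toluene; that estimate has a margin of 0.4 kcal/mol, the span's greatest distance from the median; the margin tells how well the one medium's barrier can stand in for the other's, nothing on the continuum model's accuracy. On the present step 25.0 kcal/mol plus 1.4 kcal/mol comes out at 26.4 kcal/mol; the barrier computed in the conductor-like model of toluene is 26.3 kcal/mol, a distance of 0.1 kcal/mol, inside the margin; without the 1.4 kcal/mol of the rule the gap is 1.3 kcal/mol. On the same geometries the more reliable ωB97M-V/def2-TZVP gives this step a gas-phase barrier of 33.7 kcal/mol.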